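How high is the climb that this step asks of its two molecules? Start, as always, from the drawing: `C[C:5](C)=[S+:8][O-:4].CC(=O)OC[C:6]#[C:1]C>>CC(=O)OC[C:6]1=[C:1](C)[O:4][S:8][C:5]1(C)C`. The step drawn here, read from left to right, is a 1,3-dipolar cycloaddition of a sulfine (a thiocarbonyl oxide) to an alkyne. Partner A is `C[C:5](C)=[S+:8][O-:4]`, which bears O4, C5 and S8, and partner B is `C[C:1]#[C:6]COC(C)=O`, which bears C1 and C6.

What can you read off these structures? C5 carries two methyl groups and a double bond to S8, and S8 carries O4, with a formal plus charge on sulfur and a formal minus charge on oxygen. In partner B, a triple bond joins C6 and C1. C1 carries a methyl group, and C6 carries a methylene group that leads to the ester group.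

Which bonds have to form? Two of them: C5-C6 and O4-C1. They close a five-membered ring in the product, with sulfur and oxygen as neighbours. In the same step, C5-S8 drops to a single bond and C6-C1 drops to a double bond.

Two questions are now open. How far have the new bonds come at the transition state? And what has become of the bonds that the starting molecules brought along?

Take the distances. The saddle point has C5-C6 at 2.29 Å and O4-C1 at 2.12 Å at the transition state. For comparison, the product end of the path has C5-C6 at 1.53 Å at the product end of the path and O4-C1 at 1.36 Å. Lengths tell you part of it, and bond orders tell you the rest. Bond orders are Wiberg bond orders in the IAO basis and charges are IAO charges, at B3LYP-D3(BJ)/def2-SVP. The bond order of C5-C6 at the transition state, 0.31, and that of O4-C1, 0.30, are about the same. C5-C6 has made 32% of its change in bond order at the transition state, and O4-C1 has made 28% of its change in bond order. The two forming bonds show a synchronicity of 0.94 at the transition state. The path has a single stage.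

Where between reactant and product does this point lie? This is an early transition state. And the bonds already present? The optimised structure has a C5-S8 bond order of 1.30 at the transition state, a C6-C1 bond order of 2.39 and an S8-O4 bond order of 1.13.

Now for the energy: energies are given in free energy (harmonic, 1 M) at ωB97M-V/def2-TZVP//B3LYP-D3(BJ)/def2-SVP in the gas phase and a barrier is counted from the separated molecules, unless something else is named. This step faces a barrier that comes to 36.6 kcal/mol in free energy (harmonic, 1 M) above the separated molecules at ωB97M-V/def2-TZVP//B3LYP-D3(BJ)/def2-SVP in the gas phase.

What does it cost to bend each partner into shape? The electronic distortion energy of partner A at B3LYP-D3(BJ)/def2-SVP in the gas phase, 14.7 kcal/mol, is larger than that of partner B, 13.4 kcal/mol. The two bent partners then meet with an electronic interaction energy of -16.0 kcal/mol between the two distorted partners at the transition state at B3LYP-D3(BJ)/def2-SVP in the gas phase.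

Which partner gives electrons? Look at the frontier orbitals. The gap from the HOMO of partner A to the LUMO of partner B at B3LYP-D3(BJ)/def2-SVP, 6.6 eV, is larger than the gap from the HOMO of partner B to the LUMO of partner A at B3LYP-D3(BJ)/def2-SVP, 5.3 eV. The transition state itself has a net charge of -0.01 e on partner A at the transition state and a net charge of 0.01 e on partner B at the transition state.

And where does the step end? It closes with a -33.1 kcal/mol reaction energy in free energy (harmonic, 1 M) between the separate, relaxed molecules of the two sides at ωB97M-V/def2-TZVP//B3LYP-D3(BJ)/def2-SVP in the gas phase.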